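The question is how high the barrier of this step is and how long the two changing bonds are at its transition state. The forecaster could see the structures of the step, `[O:4]([CH2:7][CH:1]=[CH2:2])/[C:8]([C@@]1(C(C[C@H]2C(C(=O)O[C@H]2C1)=C)=O)C)=[CH:9]/C(CC)=O>>[C@@H:9]([CH2:2][CH:1]=[CH2:7])(C(=O)CC)[C:8]([C@]1(C)C(=O)C[C@H]2C(=C)C(=O)O[C@H]2C1)=[O:4]`, together with the bonds that change, the level and the medium; it could see no number of the calculation. In kind, the step is the Claisen rearrangement of an allyl enol ether. As drawn, C2-C9 forms and C7-O4 breaks, while C8-C9 turns into a single bond, O4-C8 becomes a double bond, C1-C7 rises to a double bond and C2-C1 becomes single.

The forecaster reasoned that the ketone on C9 would conjugate with the oxygen on C8 and stabilise the reactant. That stabilisation should be partly lost at the transition state, which should raise the barrier. The forecaster argued that the quaternary carbon on C8 would burden the enol ether, and that this burden would ease as C8 became a planar carbonyl carbon. It reasoned that the new carbon-oxygen double bond would also help. It assumed that a substituent at C8 would favour early cleavage of C7-O4. The forecaster thought that the acyl group on C9 could stabilise enolate-like character at the transition state. In the forecaster's view these effects would, on balance, put the barrier below that of the unsubstituted allyl vinyl ether. The forecaster expected C7-O4 to be stretched beyond its value in the parent system because the fragment around the oxygen should be stabilised. It expected C2-C9 to remain long at the transition state because the acyl group should reduce the nucleophilicity of C9.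

Barriers start from the minimum at the start of the path, as gas-phase electronic energy. Behind energies and geometries stands OrbMol v2, a neural network potential. For this step the computation gives a barrier of 31.5 kcal/mol. The blind forecast of 27.0 kcal/mol for the barrier ended up 4.5 kcal/mol too low. The energy of the step as a whole appears as a reaction energy that comes to -14.0 kcal/mol between the minima at either end. The barrier is that of one initial conformer.

Now the geometry. The Wiberg bond orders stem from GFN2-xTB. Among the bonds of the enol ether unit, the saddle point shows C8-C9 with a bond order of 1.38 at the saddle and O4-C8 with a bond order of 1.43. The allyl unit there carries C1-C7 with a bond order of 1.39 and C2-C1 with a bond order of 1.55.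

The carbon-oxygen bond comes next, and the reactant has C7-O4 of length 1.43 Å at the path's start. The saddle point has C7-O4 with a bond order of 0.42 at the transition state and a C7-O4 distance of 1.93 Å at the saddle. The guess of 2.05 Å for C7-O4 was 0.12 Å too long.

The new carbon-carbon bond remains. The product has C2-C9 measuring 1.54 Å at the product end of the path. The optimised saddle point shows C2-C9 with a bond order of 0.31 in the transition state and a C2-C9 distance of 2.26 Å at the transition state. The forecast of 2.35 Å for C2-C9 was 0.09 Å too long. The potential was fitted to ωB97M-V in def2-TZVPD. A fit to DFT on like steps lowered the energy of the saddle point by three tenths of a kcal/mol.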